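Here is the problem as it is set: for `o1[cH:2][cH:4][c:3](=[O:7])[nH:9]1>>O1[C@@H:2]([CH:4]=[C:3]=[O:7])[NH:9]1`, how high is the barrier above the reactant, and how do N9-C2 and N9-C3 compare in how far each has changed at the transition state? The saddle point and the energies are the RGD1 data set's: electronic energies at B3LYP-D3/TZVP in the gas phase, each side as the set optimised it. The set assigned the saddle point to this reaction with a trained classifier and reports no path followed from it at a DFT level. Bond orders (Wiberg, IAO basis) and IAO charges are ours, at B3LYP-D3(BJ)/def2-SVP on the set's geometries.

We read the structures. The reactant `[O:7]=[c:3]1[cH:4][cH:2]o[nH:9]1` is a ring of five atoms in which N9 is bonded to the ring oxygen and to the carbonyl carbon C3. In the product `[O:7]=[C:3]=[CH:4][C@H:2]1[NH:9]O1` N9, C2 and that oxygen make a ring of three atoms, and C4, C3 and O7 hang from C2 as a cumulated chain. So N9-C3 breaks and N9-C2 forms. At the transition state the reacting atoms N9, C2, C4 and C3 form a ring of four atoms.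

What would we guess without a computer? The forecaster reasoned that breaking N9-C3 costs the amide-like stabilisation of the ring. It reasoned that the product joins a small ring with a weak nitrogen-oxygen bond to a high-energy ketene, so the product should lie high and the barrier should lie somewhat above that. The forecaster pictured a late transition state, with N9-C3 expected to be largely broken within the limits of the small frame. It reasoned that N9-C2 should be clearly shortened toward its value in the product.

Now the energies. The calculation gives a reaction energy of 38.6 kcal/mol. The climb comes out as a barrier above the reactant that comes to 81.9 kcal/mol. For the way back we have a reverse barrier above the product that comes to 43.3 kcal/mol. On the height of the saddle point, the blind forecast of 80.0 kcal/mol for the barrier was 1.9 kcal/mol too low, which counts as a hit.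

Next the geometry. The optimised saddle point shows 1.72 Å for N9-C2 and 1.75 Å for N9-C3 at the transition state. For the forming bond: the forecast of 1.75 Å for N9-C2 was 0.03 Å too long, which counts as a hit. The forecast of 2.30 Å for N9-C3 was 0.55 Å too long.

How far has each bond come? In bond-order terms, N9-C2 has made 52% of its change in bond order, and N9-C3 has made 47% of its change in bond order. The transition state is central.

The answer: a barrier of 81.9 kcal/mol above the reactant at B3LYP-D3/TZVP; N9-C2 and N9-C3 equally far along at the transition state.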